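Notes to self on the loss of carbon dioxide. Groups first, on `C[C@@H:6]1[O:5][C:1](=O)[CH2:2][CH:7]=[C:3]1C1CC1`: C6 carries a methyl group and one hydrogen and is the only stereocentre as drawn. Its neighbour C3 carries the cyclopropyl group and is double-bonded to C7, which has one hydrogen. C2 is a methylene between C7 and the carbonyl carbon C1, and O5 links C1 back to C6, so the ring is a cyclic ester of six atoms.

Written out, the step is `C[C@@H:6]1[O:5][C:1](=O)[CH2:2][CH:7]=[C:3]1C1CC1>>C/[CH:6]=[C:3](/C1CC1)[CH:7]=[CH2:2].O=[C:1]=[O:5]`.

Now walk around the ring. C2-C1 breaks and C6-O5 breaks; these are the two single bonds that tie the ester unit to the carbon chain. That frees C1 with O5 and the carbonyl oxygen as carbon dioxide, and O5-C1 rises to a double bond. C2, C7, C3 and C6 stay linked as a chain of four carbons. C7-C3 drops to a single bond, and C2-C7 and C3-C6 each rise to a double bond, so the old ring double bond in the middle gives way to a diene. Every one of the six ring bonds changes between the two drawings, and nothing outside the ring does. No bond forms between atoms that were apart in the reactant. In the diene, C2 is a bare methylene end, C6 is the other end with its methyl group, and C3 is an inner carbon with the cyclopropyl group. C6 is no longer a stereocentre. How high is the saddle point of this step?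

Each number in a solvent rests on single points at the gas-phase geometries, in electronic energy at B3LYP-D3(BJ)/def2-SVP, and is set against the gas phase; the barrier is counted from the minimum at the reactant end of the path; up to 0.5 kcal/mol counts as about the same. For breaking the ring into the diene and carbon dioxide, the calculation gives a barrier of 44.4 kcal/mol in the gas phase. The conductor-like model lowers the barrier by 2.4 kcal/mol in acetonitrile and lowers it by 1.2 kcal/mol in toluene. C1 and O5 leave as one unit, with the carbonyl oxygen still on C1. SMD lowers the barrier by 1.8 kcal/mol in acetonitrile and lowers it by 0.8 kcal/mol in toluene. The cyclopropyl group stays whole through the step, attached at C3. Between the conductor-like model and SMD the barrier differs most for acetonitrile: by 0.6 kcal/mol, SMD's being the higher. The charges are IAO charges. The labelled atoms are the six ring atoms as drawn, C1, C2, C7, C3, C6 and O5: C2-C1 and C6-O5 break, C2-C7, C3-C6 and O5-C1 rise to double bonds, and C7-C3 drops to a single bond. Signs aside, the labelled atoms bear about as much charge at the transition state as at the reactant end of the path. Take 100 steps computed alike whose labelled atoms bear about as much charge, signs aside, at the transition state: acetonitrile in the conductor-like model lowers the barrier in 51 of them, leaves it about the same in 33 and raises it in 16; this step is among the 51 with the lower barrier; in SMD acetonitrile lowers this step's barrier.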